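The forecaster thought first of what the substituents on the two molecules would do. The step in question is `O=[N+]([O-])c1ccc([N:1]=[N+:8]=[N-:2])cc1.CO[C:5]#[CH:4]>>CO[c:5]1[n:1](-c2ccc([N+](=O)[O-])cc2)[n:8][n:2][cH:4]1`. The step drawn here, read from left to right, is a 1,3-dipolar cycloaddition of an azide to an alkyne. Partner A is `[N-:2]=[N+:8]=[N:1]c1ccc([N+](=O)[O-])cc1`, which bears N1, N2 and N8, and partner B is `[CH:4]#[C:5]OC`, which bears C4 and C5.

As drawn, N1 carries the aryl ring, whose para position holds the nitro group; N8 is the central nitrogen of the chain and N2 its terminal one. C5 carries the methoxy group and C4 carries a hydrogen. N1-C5 and N2-C4 are the two bonds that form, and the drawn product holds a ring of five atoms: N1, N8, N2, C4 and C5. Somebody with only these structures in hand faces three questions: how high the barrier is, how long the two forming bonds are at the transition state, and where that point lies between the ends of the path.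

The forecaster reasoned that the methoxy group on C5 would donate into the alkyne and make C4 the nucleophilic end. It reasoned that the nitro group would pull density out of the azide and leave N2 a good electrophilic acceptor. The forecaster concluded that the natural pairing would be C4 reaching toward N2. A good match of this kind should bring the barrier down, the forecaster argued. It also reasoned that the cost of bringing two molecules together would work against that gain, and that this cost would be present in full in a free energy counted from the separated molecules. From these two opposing considerations the forecaster inferred a single figure for the barrier. For the geometry, the forecaster expected N2-C4, the electronically favoured contact, to be the more advanced and the shorter bond at the transition state. It expected N1-C5, between the two more substituted atoms, to trail behind it and to be the longer one. The forecaster judged that both bonds would be within bonding approach and still distant from their final lengths. It concluded that the transition state would be central.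

The calculation can now be taken up in turn, geometry first and energies after it. The optimised saddle point carries a single imaginary frequency of 389i cm-1. Its geometry has an N1-C5 distance of 2.22 Å at the transition state. The forecast of 2.35 Å for N1-C5 is 0.13 Å longer than the calculated value and counts as a hit. The companion bond has an N2-C4 distance of 2.18 Å, and the forecast of 2.15 Å for N2-C4 is 0.03 Å shorter than the calculated value and counts as a hit. The path ends with an N1-C5 distance of 1.37 Å at the product end of the path and an N2-C4 distance of 1.36 Å.

Distances alone leave open how the electrons have moved, and bond orders speak to that. The bond orders are of Wiberg's kind, in the IAO basis and the charges are IAO charges, at B3LYP-D3(BJ)/def2-SVP. For the forming bonds, the saddle point has N1-C5 with a bond order of 0.23 at the transition state and N2-C4 with a bond order of 0.29. The nitrogen chain shows N1-N8 with a bond order of 1.41 and N8-N2 with a bond order of 2.14, and the alkyne unit has C5-C4 with a bond order of 2.45. N1-C5 stands at 20% of its change in bond order, and N2-C4 stands at 22% of its change in bond order. On average the two forming bonds stand at 21% of their change in bond order. As to where the saddle point stands between the two ends of the path, the blind forecast that the transition state would be central does not hold: the transition state is early. Along the path the bonds change in one stage, with a synchronicity of 0.94 at the transition state.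

The energies remain. Here the level is ωB97M-V/def2-TZVP//B3LYP-D3(BJ)/def2-SVP in the gas phase, energies are told in free energy (low modes after Grimme, 1 atm) and a barrier is measured from the separated molecules, save where something else is named. Among the frontier orbitals, partner B has the HOMO of partner B at -6.6 eV at B3LYP-D3(BJ)/def2-SVP, and partner A has the LUMO of partner A at -2.7 eV at B3LYP-D3(BJ)/def2-SVP. The gap from the HOMO of partner B to the LUMO of partner A at B3LYP-D3(BJ)/def2-SVP, 3.9 eV, is smaller than the gap from the HOMO of partner A to the LUMO of partner B at B3LYP-D3(BJ)/def2-SVP, 8.5 eV. Across the two partners, partner B has given up 0.04 e of charge at the transition state, and partner A has taken up 0.04 e of charge at the transition state.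

The electronic cost of reaching the saddle point can be split into distortion and interaction. The electronic distortion energy of partner A at B3LYP-D3(BJ)/def2-SVP in the gas phase, 17.7 kcal/mol, is larger than that of partner B, 8.0 kcal/mol. Opposite these stands an electronic interaction energy of -14.5 kcal/mol between the two distorted partners at the transition state at B3LYP-D3(BJ)/def2-SVP in the gas phase. The 17.7 kcal/mol of electronic energy to distort partner A, the 8.0 kcal/mol of electronic energy to distort partner B and the electronic interaction energy of -14.5 kcal/mol between them add up to the barrier of 11.2 kcal/mol in electronic energy above the separated molecules at B3LYP-D3(BJ)/def2-SVP in the gas phase.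

In free energy, the step as a whole comes with a reaction energy of -58.0 kcal/mol at ωB97M-V/def2-TZVP//B3LYP-D3(BJ)/def2-SVP in the gas phase, in free energy (low modes after Grimme, 1 atm), between the separate, relaxed molecules of the two sides. The question of the barrier closes with a 30.7 kcal/mol barrier at ωB97M-V/def2-TZVP//B3LYP-D3(BJ)/def2-SVP in the gas phase, in free energy (low modes after Grimme, 1 atm), above the separated molecules. The blind forecast of 24.0 kcal/mol for the barrier in free energy (low modes after Grimme, 1 atm) above the separated molecules at ωB97M-V/def2-TZVP//B3LYP-D3(BJ)/def2-SVP in the gas phase lies 6.7 kcal/mol under the calculated value.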